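Take this step and read the groups off it before anything else: `C[C:2]1=[C:6](C)[C@H:4](Oc2ccccc2)[C:5]1=O>>C[C:2](/[C:6](C)=[CH:4]/Oc1ccccc1)=[C:5]=O`. What sits on the reacting atoms? The reactant has a ring of four carbons, and all four are labelled: C2, C6, C4 and C5. C2 and C6 are joined by the ring double bond, and each of them carries a methyl group. C5 is the carbonyl carbon, bonded to C2 on one side and to C4 on the other. C4 is the one saturated ring atom: it holds a hydrogen and a phenoxy group, and the drawing gives it a fixed configuration. So you have a phenoxy group on C4, the carbonyl group right next to it, and a methyl group on each of the two alkene carbons. The phenyl ring of the phenoxy group carries nothing further, and none of its bonds changes.

As drawn, from left to right, this step is an electrocyclic ring opening of a cyclobutenone to a vinylketene.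

Now walk through the bonds yourself, with both structures in view. Which bond goes? In the product, C5 and C4 have no bond between them, so C5-C4 breaks. That is the one bond lost in this step, and the four-membered ring is gone with it. Does any bond form between atoms that were unbonded in the reactant? None does; the other changes are all changes of order between atoms already joined.

What becomes of C5? C5-C2 rises to a double bond. C5 keeps its oxygen, so the product has a ketene unit running from C2 through C5 to that oxygen. And what happens at the other end of the broken bond? C6-C4 rises to a double bond. Between them stands C2-C6, which drops to a single bond.

Now follow the groups along. The methyl group on C2 stays there, on the ketene carbon that is joined to C6. The methyl group on C6 stays too, on the inner carbon of the new alkene. C4 keeps its hydrogen and its phenoxy group. C4 is a doubly bonded carbon in the product, so the stereocentre drawn in the reactant is gone. What you have at the end is an open chain, with the ketene unit at one end and the phenoxy group at the other.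

Counted from the minimum at the reactant end of the path, the energies are electronic, at B3LYP-D3(BJ)/def2-SVP in the gas phase; how far a bond has come is measured by the share made of its change in Wiberg bond order from end to end of the path. The step has a barrier of 24.8 kcal/mol and a reaction energy of +4.9 kcal/mol. At the saddle point C5-C4 measures 2.11 Å (bond order 0.39). At the saddle point the breaking bond has come 59% of its way; its class, 632 steps computed alike, has a median of 59%, with eight of ten from 56% to 63%: this step lies inside that span. Cut in two at their median reaction energy, -1.5 kcal/mol, these steps part so: the half with the lower reaction energies has its saddle points at a median of 58%, the other half at 60%: in this class the bonds have come less far at the saddle points of the steps with the lower reaction energies; this step is of the half with the higher reaction energies. Three classes computed alike, in the order of their median reaction energies, each with that median and with the median of how far the bonds have come at its saddle points: a 1,3-dipolar cycloaddition of a nitrile ylide to an alkyne, 46 steps: -91.5 kcal/mol, 16%; a 1,3-dipolar cycloaddition of a sulfine (a thiocarbonyl oxide) to an alkene, 299 steps: -30.6 kcal/mol, 37%; this step's class, 632 steps: -1.5 kcal/mol, 59%. Eight of ten or more of the steps of this step's class keep within 4 points of its median; allow for as much on a next step of the class; less far the lower that next step's reaction energy. At the more reliable ωB97M-V/def2-TZVP the median reaction energy for the 1,3-dipolar cycloaddition of a sulfine to an alkene would be about -27 kcal/mol in place of -30.6 kcal/mol.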